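Look at what the forecaster had in front of it: the drawn structures, the bonds that change, the level and the medium, and not one number from the calculation. You have the same view now. The reactant is `O=[S:6]1(=O)[CH2:5][CH:8]=[CH:9][C@@H:7]1c1cccc(F)c1`, a five-membered ring of S6, C5, C8, C9 and C7. S6 carries two oxygens, C5 is a methylene, C8 and C9 share the ring double bond, and C7 bears a phenyl ring with a fluorine in the meta position. What comes out? Sulfur dioxide, `O=[S:6]=O`, leaves, and the diene `[CH2:5]=[CH:8]/[CH:9]=[CH:7]/c1cccc(F)c1` stays behind. C5-S6 and C7-S6 break, C5-C8 rises to a double bond, C9-C7 rises to a double bond, and C8-C9 drops to a single bond.

What would you make of that? The forecaster pictured both carbon-sulfur bonds breaking in a single transition state. It reasoned that the aryl ring on C7 would delocalize the radical character developing there as the bond to sulfur stretched. The forecaster expected no such help at C5. So C7-S6 should be the longer of the two at the transition state.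

How far should they stretch? The forecaster reasoned that both bonds would have to lengthen before the ring was effectively open and the diene could flatten. It expected stretched bonds at the transition state, with neither one fully broken.

And the height of the climb? The forecaster judged this kind of ring opening to be thermally accessible but not facile. It reasoned that the aryl group should lower the barrier relative to the parent ring. That help was expected from the partly broken benzylic bond and from the extra conjugation gained in the product.

And the look of the saddle point? The forecaster argued that one molecule becoming two would make the reaction mildly endothermic, and that this would keep the transition state from being early. It concluded that the transition state would be central.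

Now turn to the calculation. What kind of path does it trace? The path runs in one stage.

Begin on the methylene side. The path opens with C5-S6 at 1.84 Å at the reactant end of the path, and the optimised saddle point has C5-S6 at 2.21 Å at the transition state. The forecast of 2.30 Å for C5-S6 came out 0.09 Å too long, which counts as a hit.

Now cross the ring to the aryl carbon. Here the path opens with C7-S6 at 1.89 Å at the reactant end of the path, and the saddle point shows C7-S6 at 2.41 Å at the transition state. The forecast of 2.55 Å for C7-S6 came out 0.14 Å too long, which counts as a hit.

Lengths are one measure and bond orders another: bond orders are Wiberg bond orders in the IAO basis and charges are IAO charges, at B3LYP-D3(BJ)/def2-SVP. For the two bonds to sulfur, the calculation finds a bond order of 0.40 for C5-S6 at the transition state and a bond order of 0.28 for C7-S6. The carbon chain of the coming diene shows a bond order of 1.33 for C5-C8, a bond order of 1.33 for C9-C7 and a bond order of 1.53 for C8-C9.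

How far along is each bond to sulfur? C5-S6 has made 46% of its change in bond order, and C7-S6 has made 62% of its change in bond order. On average the two breaking bonds stand at 54% of their change in bond order. The blind forecast that the transition state would be central holds: this is a central transition state.

That leaves the energies: barriers are counted from the reactant at its lowest located minimum; unless something else is named they are given in electronic energy, in the gas phase, at ωB97M-V/def2-TZVP//B3LYP-D3(BJ)/def2-SVP. Between the two sides of the reaction, the calculation arrives at a reaction energy in electronic energy between the separate, relaxed molecules of the two sides at ωB97M-V/def2-TZVP//B3LYP-D3(BJ)/def2-SVP in the gas phase that comes to 13.4 kcal/mol.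

What does a continuum solvent do to the climb? Going from the gas phase to the SMD (solvation model based on density) continuum model of acetonitrile at B3LYP-D3(BJ)/def2-SVP, in electronic energy, moves the barrier, counted from the reactant at its lowest located minimum, by 0.8 kcal/mol, which counts as about the same.

How high is the climb itself, then? Keeping the structures of the saddle point and of the minima on both sides as B3LYP-D3(BJ)/def2-SVP gave them, the barrier in electronic energy above the reactant at its lowest located minimum in the gas phase is 15.7 kcal/mol at B3LYP-D3(BJ)/def2-SVP, 16.4 kcal/mol at B3LYP/6-31G(d), 24.5 kcal/mol at ωB97X-D/def2-SVP, 28.6 kcal/mol at ωB97X-D/def2-TZVP and 29.4 kcal/mol at ωB97M-V/def2-TZVP. The blind forecast of 31.0 kcal/mol for the barrier in electronic energy above the reactant at its lowest located minimum at ωB97M-V/def2-TZVP//B3LYP-D3(BJ)/def2-SVP in the gas phase came out 1.6 kcal/mol too high, which counts as a hit.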